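Start with what sits where in `C[c:8]1[n:2][cH:7][cH:6][n:5][n:3]1.CC(=O)O[CH:10]=[CH2:11]>>CC(=O)O[C@@H:10]1[C@:8]2(C)[N:2]=[CH:7][C@@H:6]([N:5]=[N:3]2)[CH2:11]1`: the ring carbon C8 carries a methyl group and has N2 and N3 as ring neighbours, the ring carbon C6 carries a hydrogen and has C7 and N5 as ring neighbours, and on the alkene C10 carries the acetate oxygen and one hydrogen, while C11 is a plain methylene end.

The step drawn here, read from left to right, is a Diels-Alder reaction of an azine with an alkene.

The azine is a methyl-substituted triazine: one ring of six atoms, read round as C8, N2, C7, C6, N5, N3, with N3 and N5 adjacent and N2 alone between C8 and C7. C7 bears a hydrogen. The alkene is vinyl acetate. In the ring, C8 and C6 are linked through N2 and C7 on one side and through N3 and N5 on the other, and these two carbons are the ones that take up the alkene. C8-C10 forms and C6-C11 forms: the carbon with the acetate oxygen is joined to the carbon with the methyl group, and the methylene end is joined to the ring carbon with the hydrogen. C10-C11 drops to a single bond. C8-N3, C8-N2, N5-C6 and C7-C6 each drop to a single bond. N3-N5 rises to a double bond, and N2-C7 rises to a double bond. The product is a bicycle with C8 and C6 as bridgeheads and three bridges of two atoms each: N2 and C7, N3 and N5, C10 and C11. C8 now bears the methyl group, N2, N3 and C10; C6 bears its hydrogen, C7, N5 and C11.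

On geometries from B3LYP-D3(BJ)/def2-SVP throughout: electronic energies in the gas phase, with barriers from the separated molecules.

This step's barrier reads 19.0 kcal/mol at B3LYP-D3(BJ)/def2-SVP and 24.5 kcal/mol at B3LYP-D3(BJ)/def2-TZVP, a move by +5.5 kcal/mol.

Of its class 221 steps are computed alike: for them that move has a median of +4.3 kcal/mol, and eight of ten lie between +3.6 kcal/mol and +5.5 kcal/mol: this step lies at the upper edge of that span.

Add the class's median to a barrier at B3LYP-D3(BJ)/def2-SVP: in eight of ten or more of these steps the sum lay within 1.2 kcal/mol of the barrier at B3LYP-D3(BJ)/def2-TZVP; on a next step of the class allow for as much.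

For this step the sum is 23.3 kcal/mol and the barrier at B3LYP-D3(BJ)/def2-TZVP 24.5 kcal/mol: 1.2 kcal/mol apart, within the allowance.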